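What has to be known first is what stands on the page: `[CH:1]#[N+:9][S-:4].c1coc([C:6]2=[CH:5]CCC2)c1>>c1coc([C@@:6]23CCC[C@@H:5]2[S:4][N:9]=[CH:1]3)c1`. The forecaster thought that a dipole with a sulfur end should be quite reactive. The step drawn here, read from left to right, is a 1,3-dipolar cycloaddition of a nitrile sulfide to an alkene. Partner A is `[CH:1]#[N+:9][S-:4]`, which bears C1, S4 and N9, and partner B is `[CH:5]1=[C:6](c2ccco2)CCC1`, which bears C5 and C6. Read off the drawing, C6 carries the furyl group and C5 carries one hydrogen. Two bonds form, C1-C6 and S4-C5, while C6-C5 drops to a single bond and C1-N9 drops from a triple to a double bond.

What of the height of the barrier? The forecaster reasoned that the reactivity of such a dipole should keep the intrinsic barrier down. It thought that the substitution at C6 and the cost of bringing two molecules together should push the barrier up again.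

The next question concerns the two contacts at the saddle point. The forecaster reasoned that C1-C6 should be the tighter contact because it would be the stronger bond and C1 would be the more electrophilic end. It expected S4-C5 to stay a long contact because the equilibrium distance from sulfur to carbon would be longer and the orbitals of sulfur would be diffuse.

And where on the path should the saddle point lie? The forecaster reasoned that a strongly exergonic step should have an early transition state. It argued that two sigma bonds would be gained for one pi bond and a weak dipole pi system. It expected both forming bonds to be still distant from their product lengths.

Now the calculation, and with it the terms of every energy that comes. Barriers are counted from the separated molecules; unless something else is named they are given in free energy (harmonic, 1 M), in the gas phase, at ωB97M-V/def2-TZVP//B3LYP-D3(BJ)/def2-SVP. Before any height can mean anything, the step needs a shape: is there one barrier to cross, or more? The path runs in one stage, and the saddle point has a single imaginary frequency of 374i cm-1.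

Where does the energy of that climb go? The 15.6 kcal/mol of electronic energy to distort partner A, the 6.3 kcal/mol of electronic energy to distort partner B and the electronic interaction energy of -16.7 kcal/mol between them add up to the barrier of 5.2 kcal/mol in electronic energy above the separated molecules at B3LYP-D3(BJ)/def2-SVP in the gas phase. Between the two partners, the electronic distortion energy of partner B at B3LYP-D3(BJ)/def2-SVP in the gas phase, 6.3 kcal/mol, is smaller than that of partner A, 15.6 kcal/mol.

What happens once a surrounding medium enters the model? Going from the gas phase to the SMD (solvation model based on density) continuum model of toluene at B3LYP-D3(BJ)/def2-SVP, in electronic energy, raises the barrier, counted from the separated molecules, by 2.3 kcal/mol. For the polar case, going from the gas phase to the SMD (solvation model based on density) continuum model of acetonitrile at B3LYP-D3(BJ)/def2-SVP, in electronic energy, raises the barrier, counted from the separated molecules, by 3.0 kcal/mol.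

A sceptic also has to ask how much the height depends on the method that prices it. On the geometries optimised at B3LYP-D3(BJ)/def2-SVP, the saddle point's and those of the minima on both sides, the barrier in free energy (harmonic, 1 M) above the separated molecules in the gas phase comes to 15.8 kcal/mol at B3LYP-D3(BJ)/def2-SVP, 15.7 kcal/mol at B3LYP-D3(BJ)/6-31G(d), 17.0 kcal/mol at PBE0-D3(BJ)/def2-TZVP, 20.5 kcal/mol at ωB97X-D/6-311+G(d,p) and 19.7 kcal/mol at ωB97M-V/def2-TZVP. The blind forecast of 21.0 kcal/mol for the barrier in free energy (harmonic, 1 M) above the separated molecules at ωB97M-V/def2-TZVP//B3LYP-D3(BJ)/def2-SVP in the gas phase lies 1.3 kcal/mol over the calculated value and counts as a hit.

What does the whole step pay back? The two sides stand apart by a -36.2 kcal/mol reaction energy in free energy (harmonic, 1 M) between the separate, relaxed molecules of the two sides at ωB97M-V/def2-TZVP//B3LYP-D3(BJ)/def2-SVP in the gas phase.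

Energies say nothing yet about the geometry, so the distances have to be checked one at a time. What separates C1 from C6 at the saddle point? The optimised structure has C1-C6 at 2.22 Å at the transition state, against C1-C6 at 1.53 Å at the product end of the path. The blind forecast of 2.25 Å for C1-C6 at the transition state is 0.03 Å longer than the calculated value and counts as a hit.

The sulfur contact needs the same check. The saddle point shows S4-C5 at 2.75 Å, and the path ends with S4-C5 at 1.86 Å at the product end of the path. The blind forecast of 2.55 Å for S4-C5 at the transition state is 0.20 Å shorter than the calculated value.

A distance leaves open how much bonding exists across it, and that needs a measure of its own. Charges are IAO charges and bond orders are Wiberg bond orders in the IAO basis, at B3LYP-D3(BJ)/def2-SVP. The computed structure has C1-C6 with a bond order of 0.28 at the transition state and S4-C5 with a bond order of 0.27. The same structure has C1-N9 with a bond order of 2.24 and C6-C5 with a bond order of 1.50.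

How far along the way to the product does all this put the saddle point? The two forming bonds have made 29% of their change in bond order on average, with a synchronicity of 0.99 at the transition state. The blind forecast that the transition state would be early holds: the transition state is early.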